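Start at the reactant end of the path, before any bond has started to change. The molecule there is `CN(C)[C:1]([O:4][CH2:7][C:9](Br)=[CH2:2])=[S:3]`, and the path ends at `CN(C)[C:1](=[O:4])[S:3][CH2:2][C:9](Br)=[CH2:7]`.

The step drawn here, read from left to right, is a concerted [3,3] rearrangement of an O-allylic thiono compound to the S-allylic thiolo compound.

What is bonded to what in the reactant? C1 has three neighbours: the nitrogen of a dimethylamino group, S3 through a double bond, and O4 through a single bond. O4 is joined to the methylene carbon C7, C7 to C9, and C9 through a double bond to the terminal methylene carbon C2.

Which bonds must form and break to reach the product? In the product S3 is joined to C2, and O4 has no bond to C7. So S3-C2 forms and O4-C7 breaks: one new bond at the sulfur, one lost at the oxygen.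

What becomes of the bonds between those two? C1-O4 rises to a double bond, and S3-C1 drops to a single bond. Along the carbon chain, C7-C9 rises to a double bond, and C9-C2 drops to a single bond. In the product C7 is therefore the terminal methylene carbon, and C2 is the methylene carbon on sulfur.

Does the carbon chain come apart? It stays in one piece. C7, C9 and C2 remain joined in that sequence, and the chain changes its point of attachment from C7 at one end to C2 at the other. O4 and S3 both stay on C1.

What do the reacting atoms carry? C9, the middle carbon of the chain, bears a bromine atom in reactant and product alike. C7 and C2 each carry two hydrogens at both ends of the path. C1 bears the dimethylamino group, whose nitrogen has two methyl groups. O4 and S3 carry no group of their own; their partners are C1 and the chain carbons.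

Which atoms make up the reacting set? There are six: S3, C1, O4, C7, C9 and C2. At the saddle point these reacting atoms form a ring of six atoms, and its shape is the chair: they lie roughly as in the chair form of cyclohexane.

How far a bond has come means the share that it has made of its change in Wiberg bond order between the path's two ends; energies are electronic, at B3LYP-D3(BJ)/def2-SVP, in the gas phase, counted from the minimum at the reactant end of the path. 29.6 kcal/mol is the barrier, -11.8 kcal/mol the reaction energy. At the saddle point S3-C2 measures 2.47 Å (bond order 0.38) and O4-C7 measures 1.83 Å (bond order 0.47).

At the saddle point the two forming and breaking bonds have come 44% of their way on the mean; its class, 205 steps computed alike, has a median of 42%, with eight of ten from 40% to 44%: this step lies at the upper edge of that span, within a point of its end. Up to a reaction energy of -11.7 kcal/mol, their median, these steps make up the more downhill half, with saddle points at a median of 41%; the other half at 43%: 2 points apart, the more downhill half the less far along, but step by step the tie is weak (a correlation of +0.47 between reaction energy and progress; under +0.50): in this class the two halves do not part clearly; this step is of the more downhill half. Its class beside two others computed alike, in the order of their median reaction energies; each gives that median and the median of how far the bonds have come at the saddle points: a 1,3-dipolar cycloaddition of a nitrile ylide to an alkyne, 207 steps: -86.8 kcal/mol, 19%; this step's class, 205 steps: -11.7 kcal/mol, 42%; a selenoxide syn elimination, 78 steps: -6.5 kcal/mol, 46%. Over the steps of this step's class the bond in S3-C2's place is the further along at the saddle point in 0 of every 100, the one in O4-C7's place in 77; in 23 the two are level or no call can be made; for this step no call can be made. On a next step of this step's class allow for 2 points to either side of the class's median: eight of ten or more of its steps lie within that.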